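`CC(=O)[N-:3][N+:9](C)=[CH2:4].C1CC1[C:2]#[CH:8]`

Two bonds have to be made here, C4-C2 and N3-C8, and neither starting molecule has to give up a bond outright. In `[CH2:4]=[N+:9](C)[N-:3]C(C)=O`, N3 carries the negative formal charge and the acetyl group, N9 carries the positive formal charge and a methyl group, and C4 is the methylene end doubly bonded to N9. In `[CH:8]#[C:2]C1CC1`, C2 bears the cyclopropyl group and C8 is the terminal carbon with its hydrogen. C4-N9 drops to a single bond. C2-C8 is a triple bond on the left of the step and a double bond on the right. The product `CC(=O)[N:3]1[CH:8]=[C:2](C2CC2)[CH2:4][N:9]1C` is neutral and holds a five-membered ring beside the cyclopropyl group. The atoms of that ring are N3, N9, C4, C2 and C8.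

The step drawn here, read from left to right, is a 1,3-dipolar cycloaddition of an azomethine imine to an alkyne.

The saddle point of this step and the minima on both sides were optimised at B3LYP-D3(BJ)/def2-SVP. Two further levels, PBE0-D3(BJ)/def2-TZVP and ωB97X-D/6-311+G(d,p), enter as single points on those geometries. What does each single point do to the barrier found at the geometry's own level? How high is the barrier at each of the three levels? And how much energy separates the two sides of the step? The discussion here is confined to this one saddle point.

Barriers are counted from the separated molecules; unless something else is named they are given in electronic energy, in the gas phase, at B3LYP-D3(BJ)/def2-SVP. Take the two single points in turn. Set against B3LYP-D3(BJ)/def2-SVP, PBE0-D3(BJ)/def2-TZVP//B3LYP-D3(BJ)/def2-SVP raises the barrier, counted from the separated molecules, by 1.8 kcal/mol, both in electronic energy in the gas phase. For the second single point, set against B3LYP-D3(BJ)/def2-SVP, ωB97X-D/6-311+G(d,p)//B3LYP-D3(BJ)/def2-SVP raises the barrier, counted from the separated molecules, by 4.8 kcal/mol, both in electronic energy in the gas phase.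

The barriers themselves remain to be stated, beginning from the geometry's own level. In the calculation, the barrier in electronic energy above the separated molecules in the gas phase, always with the saddle point and the minima on both sides as optimised at B3LYP-D3(BJ)/def2-SVP, comes to 9.3 kcal/mol at B3LYP-D3(BJ)/def2-SVP, 11.1 kcal/mol at PBE0-D3(BJ)/def2-TZVP and 14.0 kcal/mol at ωB97X-D/6-311+G(d,p).

Now the reaction energies, in the same order of levels. The calculation gives a -64.0 kcal/mol reaction energy in electronic energy between the separate, relaxed molecules of the two sides at B3LYP-D3(BJ)/def2-SVP in the gas phase. Next comes a -66.5 kcal/mol reaction energy in electronic energy between the separate, relaxed molecules of the two sides at PBE0-D3(BJ)/def2-TZVP//B3LYP-D3(BJ)/def2-SVP in the gas phase. The third value is a -63.9 kcal/mol reaction energy in electronic energy between the separate, relaxed molecules of the two sides at ωB97X-D/6-311+G(d,p)//B3LYP-D3(BJ)/def2-SVP in the gas phase.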